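`[CH2:4]1[CH:3]([OH:2])[CH2:9][CH2:8][N:7]([CH2:1]1)[C:6]([S:5]CCn1c(C)ncc1[N+]([O-])=O)=S`

Start with what hangs on the ring. The dithiocarbamate carbon C6 is bonded straight to the ring nitrogen N7 and carries both sulfurs, the thiocarbonyl sulfur and the thioether sulfur S5, while the hydroxyl oxygen O2 sits on C3, the carbon across the ring from N7. Beyond S5, a chain of two methylene groups leads to a ring nitrogen of a methyl nitroimidazole. Here is the whole molecule: `[CH2:4]1[CH:3]([OH:2])[CH2:9][CH2:8][N:7]([CH2:1]1)[C:6]([S:5]CCn1c(C)ncc1[N+]([O-])=O)=S`. The moving part is the ring itself, C8-C9-C3-C4-C1-N7, read round from one neighbour of the nitrogen to the other. The step is a piperidine ring passing out of its chair. C1 and C8 are the methylene groups bonded to N7, and C4 and C9 stand between them and C3, while the chain beyond S5 lies outside the listed atoms. The neural network potential OrbMol v2 provided the energies and coordinates. In the chair, O2 on C3 is axial.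

The forecaster began from the cost of taking a saturated ring out of its chair, through an eclipsed, half-chair-like top and down into a somewhat strained twist-boat, with cyclohexane as the yardstick. N7 was then judged no ordinary amine nitrogen, flattened by conjugation with the thiocarbonyl and with no hydrogen or lone-pair direction to eclipse, which promised to trim both the barrier and the end energy a little. The sulfurs were pictured pressing on the methylene groups C1 and C8 in the chair, a pressure that twisting could ease somewhat. The axial hydroxyl was taken to start out strained by its contacts with axial hydrogens on C1 and C8 and to shed them on leaving the chair, which lifted the start relative to the end. In the twist-boat, the forecaster pictured O2 leaning across the ring toward N7 for a weak attraction through its hydrogen, though the geometry looked poor for a true hydrogen bond. The distant nitroimidazole chain was allowed only minor drift. The forecast settled on a barrier just under the cyclohexane value and a twist-boat some way above the start.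

Now the calculation, taken from the chair onward. From the chair the ring goes over to a twist-boat. The potential approximates ωB97M-V with def2-TZVPD. A chair with an axial group need not be the lower of the ring's two chairs. Gas-phase electronic energy is meant, measured from the starting form. The calculation finds a barrier of 5.3 kcal/mol. The barrier comes from one starting conformer. The guess for the barrier, 9.5 kcal/mol, turned out 4.2 kcal/mol too high. The second minimum sits 2.2 kcal/mol above the first. The guess for end minus start, 4.0 kcal/mol, turned out 1.8 kcal/mol too high. The twist-boat then carries a barrier of 3.1 kcal/mol for the way back. The total of the bond angles around N7 moves from about 360° through 360° in the transition structure to about 360°, and at the saddle point the departure from flat about C6-N7 comes to about 5°. This is the first leg of a ring inversion; the way on to the other chair was not computed.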